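Through which transition state does `CC(=O)[C:9]#[N+:1][N-:2]C.C[CH:8]=[S:4]>>CC(=O)[C:9]1=[N:1][N:2](C)[C@H:8](C)[S:4]1` pass, and how high is its barrier?

The ring in which the bonds change has five atoms: C9, N1, N2, C8 and S4. Two bonds form to close it, C9-S4 and N2-C8. S4-C8 drops to a single bond, and C9-N1 is drawn triple on the left and double on the right. The step drawn here, read from left to right, is a 1,3-dipolar cycloaddition of a nitrile imine to a thiocarbonyl group. Partner A is `C[N-:2][N+:1]#[C:9]C(C)=O`, which bears N1, N2 and C9, and partner B is `C[CH:8]=[S:4]`, which bears S4 and C8. In partner A, C9 carries the acetyl group, N1 bears the formal positive charge, and N2 bears the formal negative charge and a methyl group. In partner B, C8 carries a methyl group and a hydrogen. Each new bond joins one atom of partner A to one atom of partner B. Two questions are open: how far has each new bond come at the transition state, and does one stand further along than the other?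

The saddle point shows 2.64 Å for C9-S4 and 2.50 Å for N2-C8 at the transition state. The closed ring has a C9-S4 distance of 1.80 Å at the product end of the path and an N2-C8 distance of 1.48 Å. Bond orders are Wiberg bond orders in the IAO basis and charges are IAO charges, at B3LYP-D3(BJ)/def2-SVP. In these terms, the saddle point holds C9-S4 with a bond order of 0.17 at the transition state and N2-C8 with a bond order of 0.17. At the transition state, C9-S4 and N2-C8 are about equally far along. Of the bonds already present, the same structure has C9-N1 with a bond order of 2.09 at the transition state, S4-C8 with a bond order of 1.73 and N2-N1 with a bond order of 1.51. Where does this place the transition state on the path? On average the two forming bonds stand at 15% of their change in bond order, and this is an early transition state.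

Which partner gives electrons? Partner A has given up 0.09 e of charge at the transition state, and partner B has taken up 0.09 e of charge at the transition state. On the orbital side, the gap from the HOMO of partner A to the LUMO of partner B at B3LYP-D3(BJ)/def2-SVP, 4.4 eV, and the gap from the HOMO of partner B to the LUMO of partner A at B3LYP-D3(BJ)/def2-SVP, 4.5 eV, are about the same.

Unless something else is named, an energy here is an electronic energy at M06-2X/def2-TZVP on geometries from B3LYP-D3(BJ)/def2-SVP in the gas phase, and a barrier is counted from the complex of the two partners. What does it cost to bend each partner into shape? The electronic distortion energy of partner A at B3LYP-D3(BJ)/def2-SVP in the gas phase, 5.1 kcal/mol, is larger than that of partner B, 1.3 kcal/mol. Once bent, the two partners meet with an electronic interaction energy of -13.2 kcal/mol between the two distorted partners at the transition state at B3LYP-D3(BJ)/def2-SVP in the gas phase.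

How high is the barrier? In the calculation, the barrier in electronic energy above the complex of the two partners in the gas phase, always with the saddle point and the minima on both sides as optimised at B3LYP-D3(BJ)/def2-SVP, comes to 1.2 kcal/mol at B3LYP-D3(BJ)/def2-SVP, 2.1 kcal/mol at B3LYP/6-31G(d), 3.0 kcal/mol at M06-2X/6-311+G(d,p), 0.7 kcal/mol at PBE0-D3(BJ)/def2-SVP and 3.6 kcal/mol at M06-2X/def2-TZVP. Where does the step end? The calculation closes it with a reaction energy of -57.6 kcal/mol in electronic energy between the minima at the two ends of the path at M06-2X/def2-TZVP//B3LYP-D3(BJ)/def2-SVP in the gas phase.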